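Which bonds have to be made and broken in `CC(C)[C:4]1=[CH:11][C@H:6]2[N:8]=[N:2][C@:9]1(C)[N:3]=[N:10]2>>CC(C)[c:4]1[c:9](C)[n:2][n:8][cH:6][cH:11]1.[N:10]#[N:3]`, and what reaction energy does the step carry?

The step drawn here, read from left to right, is a retro-Diels-Alder loss of dinitrogen from the bicyclic adduct of an azine and an alkyne.

C9-N3 and N10-C6 have to break, and no bond forms between atoms that stand apart in the reactant. That reactant, `CC(C)[C:4]1=[CH:11][C@H:6]2[N:8]=[N:2][C@:9]1(C)[N:3]=[N:10]2`, is a bicycle with two bridgehead carbons, C6 and C9, joined by three bridges of two atoms each: the carbon pair C4 and C11, the nitrogen pair N2 and N8, and the nitrogen pair N3 and N10, each pair linked by a double bond. C9 carries a methyl group and C6 a hydrogen; on the carbon bridge, C4 carries an isopropyl group and C11 a hydrogen. Loss of the two bonds named releases the bridge of N3 and N10 as dinitrogen, `[N:10]#[N:3]`, where N3-N10 is a triple bond. The atoms C4, C9, N2, N8, C6 and C11 make up the six-membered ring of the other product, `C[c:9]1[n:2][n:8][cH:6][cH:11][c:4]1C(C)C`, a pyridazine. The reactant draws C9-N2, C9-C4, C6-N8 and C6-C11 as single bonds, and N8-N2 and C4-C11 as double bonds; the product draws all six alike, as ring bonds of the pyridazine.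

Geometries, harmonic frequencies and energies are all computed at B3LYP-D3(BJ)/def2-SVP in the gas phase; each reaction energy is the difference between the separate, relaxed molecules of the two sides: what the product side has, less what the reactant side has; throughout this class one molecule becomes two; 298.15 K, every species an ideal gas at 1 atm. This step has an electronic reaction energy of -59.0 kcal/mol; in free energy it stands at -72.4 kcal/mol: a correction of -13.4 kcal/mol. By itself the entropy term is -12.5 kcal/mol: each of the two products has translation and rotation of its own, where the one reactant had a single share; beside the entropy term stands -0.9 kcal/mol of zero-point energy and thermal enthalpy. Whatever the class, over 8,144 computed steps in which one molecule becomes two, the largest with 24 non-hydrogen atoms, the corrections have their median at -15.1 kcal/mol; -17.1 kcal/mol to -13.3 kcal/mol holds four in five; for a similar step of a class not counted here: take 15.1 kcal/mol off its electronic reaction energy; margin 2.0 kcal/mol. The margin is too narrow for some kinds of splitting, though, which take off about 18 kcal/mol. In this class by itself 44 steps are counted: a median correction of -13.4 kcal/mol, with four in five from -14.2 kcal/mol to -13.1 kcal/mol; the step told here stands inside that range. For a further step of the class: take 13.4 kcal/mol off its electronic reaction energy to obtain the one in free energy; margin 0.8 kcal/mol, as far as that range reaches from the median; neither margin says how accurate a reaction energy is at this level: each measures the spread of the correction. Here the rule by the count of molecules yields -74.1 kcal/mol and the calculation -72.4 kcal/mol: a gap of 1.7 kcal/mol, inside that rule's margin of 2.0 kcal/mol. The class's rule on this step: -59.0 kcal/mol less 13.4 kcal/mol gives -72.4 kcal/mol, which is the computed value to the tenth; here the class's rule comes nearer.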